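Look at what sits on the reacting atoms in `CC(C)[CH:4]=[C:2]=O.Fc1cc(F)cc([CH:6]=[O:7])c1>>CC(C)[C@@H:4]1[C:2](=O)[O:7][C@H:6]1c1cc(F)cc(F)c1`. What does C4 carry? It bears one hydrogen and the isopropyl group, whose branching carbon is bonded straight to C4. And its neighbour? C2 carries no hydrogen: it is the middle carbon of the ketene, with a double bond to C4 on one side and a double bond to its unlabelled oxygen on the other. Now the other partner. C6 is the aldehyde carbon, with one hydrogen, a double bond to O7 and a benzene ring as its third substituent. That benzene ring holds two fluorine atoms, each meta to the ring carbon that carries C6. O7 has no other neighbour in the aldehyde.

Now read the product. Which atom has found which? C4 is bonded to C6, and C2 is bonded to O7. Follow the connections around: C4, C2, O7, C6, and back to C4. The product as drawn holds a four-membered ring of three carbons and one oxygen. The isopropyl group stays on C4, the difluorophenyl group stays on C6, and the unlabelled oxygen stays on C2 as a carbonyl oxygen. C4 and C6 each keep their hydrogen, each is now bonded to four different groups, and the product is drawn with a defined configuration at each.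

How many bonds change? Two bonds form, C4-C6 and C2-O7. C4-C2 drops to a single bond, and C6-O7 drops to a single bond. Every atom of the two partners stays in the product. How high a pass lies between the two partners and that ring?

No structure was relaxed in a solvent: each number there rests on single points at the gas-phase geometries and is set against the gas phase; energies are electronic, at B3LYP-D3(BJ)/def2-SVP, the barrier counted from the complex of the two partners; 0.5 kcal/mol or less counts as about the same. The calculation finds a barrier of 22.9 kcal/mol in the gas phase. With the conductor-like model, acetonitrile lowers the barrier by 1.7 kcal/mol; toluene lowers it by 0.8 kcal/mol. With SMD, acetonitrile lowers the barrier by 2.1 kcal/mol; toluene lowers it by 1.2 kcal/mol. The conductor-like model and SMD lie within 0.5 kcal/mol of each other in the barrier, for each solvent. By charge is meant the IAO charge. The labelled atoms are C2 and C4 of the ketene and C6 and O7 of the aldehyde: C4-C6 and C2-O7 form, C4-C2 drops to a single bond, and C6-O7 drops to a single bond. The labelled atoms bear 0.14 e less charge, whatever its sign, at the transition state than at the reactant end of the path. In every 100 steps computed alike whose labelled atoms bear over 0.10 e less charge, signs aside, at the transition state, acetonitrile in the conductor-like model lowers the barrier in 30, raises it in 35 and leaves it about the same in 35: this step belongs to the 30 with the lower barrier; in SMD acetonitrile lowers this step's barrier.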